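`N#C[C:3]#[N+:5][O-:6].CC(=O)/[CH:4]=[CH:7]/Cl`

We change one group and nothing else. On C7 of the alkene partner we draw a chlorine atom in the chloro member and a trifluoromethyl group in the trifluoromethyl member, giving `CC(=O)/[CH:4]=[CH:7]/Cl` and `CC(=O)/[CH:4]=[CH:7]/C(F)(F)F`. Each meets the same `N#CC#[N+][O-]`, and the acetyl group on C4 stays where it is.

Let us put the reaction on the board for the chloro member: `N#C[C:3]#[N+:5][O-:6].CC(=O)/[CH:4]=[CH:7]/Cl>>CC(=O)[C@H:4]1[C:3](C#N)=[N:5][O:6][C@@H:7]1Cl`. Reading the labels, O6 joins C7 and C3 joins C4, so a five-membered ring closes. Then C4-C7 drops to a single bond, and C3-N5 drops from a triple to a double bond. The changed group therefore sits directly on C7, an atom that gains a bond in this step, with O6-C7 as the new bond.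

That leaves us with plain questions. How high is the barrier with each group? What charge sits on C7 and on C4 while the two new bonds are forming? How evenly do those bonds change, and where does the step end?

We need a convention on the board before we write any energy down: unless something else is named, an energy here is an electronic energy at ωB97M-V/def2-TZVP on geometries from B3LYP-D3(BJ)/def2-SVP in the gas phase, and a barrier is counted from the separated molecules. Turning to the barrier, going from the trifluoromethyl member to the chloro member raises the barrier in electronic energy above the separated molecules at ωB97M-V/def2-TZVP//B3LYP-D3(BJ)/def2-SVP in the gas phase by 1.3 kcal/mol, from 11.8 kcal/mol to 13.1 kcal/mol.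

Now we look at each transition state in turn. A note for the charges and bond changes we write next: bond orders are Wiberg bond orders in the IAO basis and charges are IAO charges, at B3LYP-D3(BJ)/def2-SVP. Along the path, the transition state is early in both members. Turning to what the two forming bonds have done, the two members are about the same in the mean share of their change in bond order that the two forming bonds have made, the charge on C3 and the charge on O6, all at the transition state.

We spend our time on what differs. Our attention goes to C7, the atom that carries the changed group and the carbon end of O6-C7. What charge does it carry in each member? The charge on C7 at the transition state of the trifluoromethyl member, -0.12 e, is more negative than that at the transition state of the chloro member, -0.09 e. Next we walk across the old double bond to C4, the atom that receives C3 in the new bond C3-C4. What charge do we find there? The charge on C4 at the transition state of the chloro member, -0.22 e, is more negative than that at the transition state of the trifluoromethyl member, -0.19 e.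

Now we stand back and take the two new bonds as a pair. How evenly do they change in each member? The synchronicity at the transition state of the chloro member, 0.87, is smaller than that at the transition state of the trifluoromethyl member, 0.96. Then we walk on to the end of the step, where each member has its closed ring: the reaction energy in electronic energy between the separate, relaxed molecules of the two sides at ωB97M-V/def2-TZVP//B3LYP-D3(BJ)/def2-SVP in the gas phase for the trifluoromethyl member, -50.3 kcal/mol, and that for the chloro member, -50.2 kcal/mol, are about the same. We close by writing the two barriers side by side again: the barrier in electronic energy above the separated molecules at B3LYP-D3(BJ)/def2-SVP in the gas phase for the chloro member, 9.8 kcal/mol, is higher than that for the trifluoromethyl member, 8.6 kcal/mol.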